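`C[S:4][O:5][C@H:7](c1cccc([N+](=O)[O-])c1)[C:2]#[CH:8]`

In the reactant, C7 bears a phenyl ring with a nitro group in the meta position, one hydrogen and the alkyne carbon C2. The oxygen O5 links C7 to S4, S4 carries a methyl group, and the alkyne ends in C8 with its hydrogen. The step as drawn is `C[S:4][O:5][C@H:7](c1cccc([N+](=O)[O-])c1)[C:2]#[CH:8]>>C[S@:4]([CH:8]=[C:2]=[CH:7]c1cccc([N+](=O)[O-])c1)=[O:5]`. As drawn, from left to right, this step is a [2,3]-sigmatropic rearrangement of a propargylic sulfenate to an allenyl sulfoxide. The C8-S4 bond forms and the C7-O5 bond breaks, while C2-C7 and O5-S4 each rise to a double bond and C8-C2 drops to a double bond. At the transition state the reacting atoms form a ring of five atoms.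

From the structures one would expect the sulfur lone pair to attack C8 through a closed loop of electrons, with no charged intermediate needed. The forecaster reasoned that the sulfur-oxygen single bond would be weak and polarized, and so should give an easy shift. On the product side it reasoned that the sulfoxide bond would be much stronger than the oxygen-carbon bond it replaces, so the reaction should run clearly downhill.

The setting, unless another is named: electronic energy, ωB97M-V/def2-TZVP//B3LYP-D3(BJ)/def2-SVP, the gas phase, with a barrier measured from the reactant at its lowest located minimum. The calculation gives a barrier of 22.1 kcal/mol at ωB97M-V/def2-TZVP//B3LYP-D3(BJ)/def2-SVP in the gas phase, in electronic energy, above the reactant at its lowest located minimum. The blind forecast of 17.0 kcal/mol for the barrier in electronic energy above the reactant at its lowest located minimum at ωB97M-V/def2-TZVP//B3LYP-D3(BJ)/def2-SVP in the gas phase came out 5.1 kcal/mol too low.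

The next kind of energy brings a barrier of 20.6 kcal/mol at ωB97M-V/def2-TZVP//B3LYP-D3(BJ)/def2-SVP in the gas phase, in electronic energy with zero-point energy, above the reactant at its lowest located minimum. The enthalpy of activation is the enthalpy difference between the transition state and the reactant, with vibrational and thermal energy included and the entropy term left out. For this saddle point the enthalpy entry is a barrier of 20.4 kcal/mol at ωB97M-V/def2-TZVP//B3LYP-D3(BJ)/def2-SVP in the gas phase, in enthalpy, above the reactant at its lowest located minimum. Free energy then comes in with a barrier of 21.1 kcal/mol at ωB97M-V/def2-TZVP//B3LYP-D3(BJ)/def2-SVP in the gas phase, in free energy (harmonic, 1 M), above the reactant at its lowest located minimum. Switching the low modes to the Grimme treatment gives a barrier of 21.0 kcal/mol at ωB97M-V/def2-TZVP//B3LYP-D3(BJ)/def2-SVP in the gas phase, in free energy (low modes after Grimme, 1 M), above the reactant at its lowest located minimum.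

The geometries can stay fixed while the level of the energy changes. One set of structures, the saddle point and the minima on both sides as optimised at B3LYP-D3(BJ)/def2-SVP, gives a barrier in electronic energy above the reactant at its lowest located minimum in the gas phase of 18.4 kcal/mol at B3LYP-D3(BJ)/def2-SVP, 17.6 kcal/mol at B3LYP/6-31G(d), 27.5 kcal/mol at M06-2X/6-31G(d), 26.3 kcal/mol at ωB97X-D/def2-SVP and 22.1 kcal/mol at ωB97M-V/def2-TZVP. Against the level of the geometries themselves, with B3LYP-D3(BJ)/def2-SVP as the reference, M06-2X/6-31G(d)//B3LYP-D3(BJ)/def2-SVP gives a barrier, counted from the reactant at its lowest located minimum, that is 9.1 kcal/mol higher, in electronic energy in the gas phase.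

The continuum models of a solvent come last. Going from the gas phase to the SMD (solvation model based on density) continuum model of toluene at B3LYP-D3(BJ)/def2-SVP, in electronic energy, moves the barrier, counted from the reactant at its lowest located minimum, by 0.6 kcal/mol: the two values count as about the same. Going from the gas phase to the SMD (solvation model based on density) continuum model of acetonitrile at B3LYP-D3(BJ)/def2-SVP, in electronic energy, moves the barrier, counted from the reactant at its lowest located minimum, by 0.9 kcal/mol: the two values count as about the same.

The step leads to a -6.1 kcal/mol reaction energy at ωB97M-V/def2-TZVP//B3LYP-D3(BJ)/def2-SVP in the gas phase, in electronic energy, between the minima at the two ends of the path. The blind forecast of -22.0 kcal/mol for the reaction energy in electronic energy between the reactant and the product, each at its lowest located minimum at ωB97M-V/def2-TZVP//B3LYP-D3(BJ)/def2-SVP in the gas phase came out 15.8 kcal/mol too low.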